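How high is the barrier to carrying one ring past the other in this molecule? We turn to the drawing: `c1(-c2[n:1][n:8]([c:4](-[c:9]3ccccc3O)n2)-[c:6]2[c:2](cc(c[cH:3]2)C)[CH3:7])ccc(cc1O)C(F)(F)F`. The moving part is N8-C6, the bond joining a dimethylphenyl ring to a triazole. The motion is a biaryl-type turn through the plane. Around N8-C6, N1 is bare, C4 bears an aryl ring, C3 bears a hydrogen and C2 bears a methyl group. Going through the plane brings C4 past C3 and N1 past C2. The origin of energies and geometries is OrbMol v2 (a neural network potential).

The forecaster began with the flanks of the triazole: N1 carried only a lone pair, and the methyl on C2, with H7 among its hydrogens, was judged to press on it only moderately in the flat form. The harder contact was placed on the other side, where H3 ran into C9 and its ring. That ring was taken to stay near the triazole plane, its hydroxyl hydrogen-bonding to the unlabelled triazole nitrogen next to C4, which pointed its ortho hydrogen toward the dimethylphenyl ring and pushed that ring toward perpendicular at the start. Passing through the flat form, the forecaster reasoned, demanded that the C9 ring twist further out of plane, weakening the hydrogen bond, while the exocyclic angles at N8 and C6 splayed. Regained conjugation between the rings was thought to repay only a little of this cost. Some remaining conjugation and a slanted contact with the C9 ring were held to stop the start short of a full right angle, and the barrier was placed above that of a simple ortho-tolyl azole but well below that of a doubly ortho-blocked biaryl.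

Now we leave the forecast and open the calculation. The potential approximates ωB97M-V with def2-TZVPD. We follow the path from the first minimum to the second minimum. Energies are gas-phase electronic energy, measured from the first minimum, if nothing else is said. We find a climb of 9.3 kcal/mol in electronic energy to the saddle point, and alongside it we read a free energy barrier of 10.1 kcal/mol at 298 K (Grimme's treatment of low modes). The path started from a single starting conformer. On the barrier in electronic energy the forecaster said 10.0 kcal/mol, which is 0.7 kcal/mol too high. We also read 7.5 kcal/mol in electronic energy for the reverse step. The step ends 1.8 kcal/mol above its start in electronic energy. In free energy at 298 K the end lies at 1.2 kcal/mol against the start.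

Next we look at the shape of the path. The twist of one ring against the other reads 4° in the transition state, against about 60° in the first minimum and about 60° in the second minimum. The forecast of 70° for the twist at the start was about 10° too wide. The dihedral angle C4-N8-C6-C2 is 175° in the transition structure. At the transition state, where C4 meets C3, C9···H3 is down to 2.25 Å. At the transition state, where N1 meets C2, N1···H7 is down to 2.50 Å. The angle C4-N8-C6 goes from 129° in the first minimum to 132° in the transition structure and to 128° in the second minimum. In the first minimum N8-C6 is 1.43 Å, at the saddle point 1.44 Å, in the second minimum 1.43 Å. The group joined through C4-C9 turns as well. Only this passage was computed, not the one that brings C4 past C2.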